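Notes to self on one step. The forecaster had the structures, the list of bonds that change, the level and the medium. It had no number from the calculation: no energy, no length, no bond order. Everything it said has to be read with that in mind.

The step as drawn: `COC(=O)[N-:2]/[N+:9](C)=[N:6]/C.CS[C:4]#[C:1]C>>COC(=O)[N:2]1[N:9](C)[N:6](C)[C:1](C)=[C:4]1SC`. The step drawn here, read from left to right, is a 1,3-dipolar cycloaddition of an azimine to an alkyne. Partner A is `C/[N:6]=[N+:9](\C)[N-:2]C(=O)OC`, which bears N2, N6 and N9, and partner B is `C[C:1]#[C:4]SC`, which bears C1 and C4.

Reading the labels. N2 carries the ester group and the formal negative charge. N9 is the central nitrogen, with a methyl group and the formal positive charge. N6 is the other end of the chain and has its own methyl group. On partner B, C1 carries a methyl group and C4 the methylthio group. Two bonds form, N6-C1 and N2-C4. The product is a five-membered ring of three nitrogens and two carbons. N6 and N9 are joined by a double bond in partner A and by a single bond in the product. C1 and C4 are joined by a triple bond in partner B and by a double bond in the product.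

Now what somebody would reason from that drawing alone. The forecaster reasoned that N2 would be the nucleophilic end of the dipole and N6 the electrophilic end. It thought the ester group should temper the charge on N2 somewhat. It reasoned that the sulfur lone pair should push electron density onto C1 and leave C4 as the electrophilic end of the alkyne. The pairing of N2 with C4 and of N6 with C1 was thought to match nucleophile to electrophile at both ends. The forecaster concluded that the charge-driven contact between N2 and C4 would develop first, and that N2-C4 should be the shorter forming bond at the transition state. On the barrier, the forecaster judged that the azimine would be a reactive dipole and that the polarized alkyne should lower the barrier. It expected the loss of conjugation with the ester group and the methyl groups on N9 and N6 to raise the barrier somewhat. It reasoned that the forming bonds would still be long and the alkyne only slightly bent at the transition state, which should place that point early on the path.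

On to the calculation. The saddle point is a true one, with a single imaginary frequency of 318i cm-1.

Bond lengths next. The optimised structure has N6-C1 at 2.11 Å at the transition state, set beside N6-C1 at 1.39 Å at the product end of the path. The blind forecast of 2.38 Å for N6-C1 at the transition state is 0.27 Å longer than the calculated value.

The other new bond comes out with N2-C4 at 2.32 Å, to be read against N2-C4 at 1.45 Å at the product end of the path. The blind forecast of 2.08 Å for N2-C4 at the transition state is 0.24 Å shorter than the calculated value.

How far have the two forming bonds come? By bond order is meant the Wiberg bond order in the IAO basis, by charge the IAO charge, at B3LYP-D3(BJ)/def2-SVP. The saddle point carries a bond order of 0.34 for N6-C1 at the transition state and a bond order of 0.24 for N2-C4. The blind forecast that N2-C4 would develop first and be the shorter forming bond does not hold: N6-C1 is the shorter and has the higher bond order. The bonds inside the partners stand at a bond order of 1.34 for N6-N9, a bond order of 1.26 for N9-N2 and a bond order of 2.33 for C1-C4. The two forming bonds have made 27% of their change in bond order on average. The blind forecast that the transition state would be early holds: the saddle point is early.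

Now the energy. Unless something else is named, an energy here is an electronic energy at ωB97M-V/def2-TZVP on geometries from B3LYP-D3(BJ)/def2-SVP in the gas phase, and a barrier is counted from the complex of the two partners. Bending the two partners has its price: the electronic distortion energy of partner A at B3LYP-D3(BJ)/def2-SVP in the gas phase, 10.6 kcal/mol, is smaller than that of partner B, 13.8 kcal/mol. Opposite those costs stands an electronic interaction energy of -18.8 kcal/mol between the two distorted partners at the transition state at B3LYP-D3(BJ)/def2-SVP in the gas phase. The 10.6 kcal/mol of electronic energy to distort partner A, the 13.8 kcal/mol of electronic energy to distort partner B and the electronic interaction energy of -18.8 kcal/mol between them add up to the barrier of 5.6 kcal/mol in electronic energy above the separated molecules at B3LYP-D3(BJ)/def2-SVP in the gas phase.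

The step as a whole comes with a -48.2 kcal/mol reaction energy in electronic energy between the minima at the two ends of the path at ωB97M-V/def2-TZVP//B3LYP-D3(BJ)/def2-SVP in the gas phase.

Last height to write down: the step needs a barrier in electronic energy above the complex of the two partners at ωB97M-V/def2-TZVP//B3LYP-D3(BJ)/def2-SVP in the gas phase that comes to 21.8 kcal/mol. The blind forecast of 18.0 kcal/mol for the barrier in electronic energy above the complex of the two partners at ωB97M-V/def2-TZVP//B3LYP-D3(BJ)/def2-SVP in the gas phase lies 3.8 kcal/mol under the calculated value.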